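How close did a reading of the bare structures come to what the calculation found for this step?

Let us start with what the forecaster had in hand. It could see the two structures, the bonds that change, the level and the medium, and it could see no number of the calculation.

As drawn, from left to right, this step is a [2+2] cycloaddition of two ketenes to a 4-alkylidene beta-lactone (the diketene type). Partner A is `CC(C)=[C:4]=[O:8]`, which bears C4 and O8, and partner B is `O=[C:3]=[C:6](Cl)Cl`, which bears C3 and C6. Read the drawings with me. Two bonds form, C6-C4 and C3-O8. C6-C3 and C4-O8 each drop to a single bond. The product carries a four-membered ring. The two chlorines stay on C6, and the two methyl groups sit on the carbon joined to C4 by a double bond.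

The forecaster reasoned from the polarity of the partners. The forecaster reasoned that the two chlorines would leave C3 exceptionally electron-poor. It expected the two methyl groups to push electron density toward O8. Attack of O8 on C3 should therefore run well ahead, with C3-O8 already moderately short at the transition state. The forecaster judged that C6 would be a poor nucleophile with its chlorines. C6-C4 should therefore close later and stay long, with the ring still quite open. For the cost of the step, the forecaster reasoned that an electron-rich oxygen meeting a very electrophilic carbon would lower it. It reasoned that the charge separation and the closing of a four-membered ring would keep that cost up. The forecaster concluded that the transition state would be central overall, with one bond advanced and the other hardly started.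

Now to the calculation, one item at a time. The path runs in one stage. Start from the finished ring, which has a C6-C4 distance of 1.50 Å at the product end of the path and a C3-O8 distance of 1.38 Å. The optimised structure on the way there has a C6-C4 distance of 2.12 Å at the transition state. The forecast of 2.35 Å for C6-C4 is 0.23 Å longer than the calculated value. For the oxygen end, the same structure has a C3-O8 distance of 2.04 Å. The forecast of 1.85 Å for C3-O8 is 0.19 Å shorter than the calculated value.

Next comes the energy. Unless something else is named, an energy here is an electronic energy at PBE0-D3(BJ)/def2-TZVP on geometries from B3LYP-D3(BJ)/def2-SVP in the gas phase, and a barrier is counted from the complex of the two partners. Bending the two molecules has its price, so take that up before the climb as a whole. The electronic distortion energy of partner A at B3LYP-D3(BJ)/def2-SVP in the gas phase, 12.4 kcal/mol, is smaller than that of partner B, 17.5 kcal/mol. Set against that cost stands an electronic interaction energy of -7.4 kcal/mol between the two distorted partners at the transition state at B3LYP-D3(BJ)/def2-SVP in the gas phase. The product end of the path comes with a -39.4 kcal/mol reaction energy in electronic energy between the minima at the two ends of the path at PBE0-D3(BJ)/def2-TZVP//B3LYP-D3(BJ)/def2-SVP in the gas phase. Now the climb itself. With the saddle point and the minima on both sides kept as optimised at B3LYP-D3(BJ)/def2-SVP, the barrier in electronic energy above the complex of the two partners in the gas phase comes to 29.6 kcal/mol at B3LYP-D3(BJ)/def2-SVP, 27.3 kcal/mol at B3LYP/6-31G(d), 30.0 kcal/mol at ωB97M-V/def2-TZVP, 32.5 kcal/mol at ωB97X-D/6-311+G(d,p) and 26.8 kcal/mol at PBE0-D3(BJ)/def2-TZVP. The blind forecast of 22.0 kcal/mol for the barrier in electronic energy above the complex of the two partners at PBE0-D3(BJ)/def2-TZVP//B3LYP-D3(BJ)/def2-SVP in the gas phase lies 4.8 kcal/mol under the calculated value.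

One more convention for the bonds: by bond order is meant the Wiberg bond order in the IAO basis, by charge the IAO charge, at B3LYP-D3(BJ)/def2-SVP. The optimised structure has C6-C4 with a bond order of 0.33 at the transition state and C3-O8 with a bond order of 0.24. The two bonds that were drawn double in the partners carry C6-C3 with a bond order of 1.28 and C4-O8 with a bond order of 1.54. Measured against the two ends of the path, C6-C4 stands at 33% of its change in bond order, and C3-O8 stands at 24% of its change in bond order. The forecast that C3-O8 would run well ahead does not hold: by this measure C6-C4 leads. On average the two forming bonds stand at 28% of their change in bond order. The calculation also assigns a synchronicity of 0.84 at the transition state. As to where this structure stands on the path, the blind forecast that the transition state would be central does not hold: this is an early transition state.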